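Bonds to make and break, by atom label, all in one drawing: `C[C@H:5]1[CH:4]=[C:2](c2ccc([N+](=O)[O-])cc2)[CH2:6][C:7]1=[O:1]>>C/[CH:5]=[CH:4]/[C:2](c1ccc([N+](=O)[O-])cc1)=[CH2:6].[C-:7]#[O+:1]`. The step drawn here, read from left to right, is a cheletropic loss of carbon monoxide from a cyclic ketone to a diene. Two bonds break, C5-C7 and C6-C7, and both of them end at the carbonyl carbon C7. No pair of atoms that stands apart in the reactant ends up bonded, so the other four changes are changes of bond order between neighbours: C5-C4 rises to a double bond, C2-C6 rises to a double bond, C4-C2 drops to a single bond, and C7-O1 rises to a triple bond.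

Now the reactant, atom by atom. It is a five-membered ring of C5, C4, C2, C6 and C7, with the ketone at C7, whose oxygen is O1. C5 is the stereocentre: it bears a methyl group and one hydrogen. C4 bears one hydrogen and shares the ring double bond with C2. C2 bears the aryl group, a phenyl ring with a nitro group para to the point of attachment. C6 is a ring methylene between C2 and C7. The two carbons bonded to C7, namely C5 and C6, are attached to the two ends of the ring double bond.

Two molecules come out: carbon monoxide, with a negative formal charge on C7 and a positive one on O1, and the open-chain diene `[CH2:6]=[C:2](/[CH:4]=[CH:5]/C)c1ccc([N+](=O)[O-])cc1`. In the diene C5 is no longer a stereocentre: it bears the methyl group and one hydrogen, with the methyl group trans to C2 across C5-C4. C6 is a terminal methylene, and C2 bears the aryl group and stands at one end of the single bond between the two new double bonds.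

Electronic energies in the gas phase, barriers from the reactant at its lowest located minimum; both levels on geometries from B3LYP-D3(BJ)/def2-SVP. The barrier of this step: 52.4 kcal/mol at B3LYP-D3(BJ)/def2-SVP; 48.5 kcal/mol at B3LYP-D3(BJ)/def2-TZVP; the move, -3.9 kcal/mol. That move has a median of -3.5 kcal/mol in its class (378 steps computed alike) and runs from -4.0 kcal/mol to -2.7 kcal/mol in eight of ten: this step lies inside that span. What to allow for on a next step of this class computed alike: 0.8 kcal/mol around the barrier at B3LYP-D3(BJ)/def2-SVP with the class's median added, as in eight of ten or more of these steps. For this step too the sum came within the allowance: 48.9 kcal/mol, 0.4 kcal/mol from its barrier at B3LYP-D3(BJ)/def2-TZVP.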